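`O=C[C:7]([CH:5]=[CH2:8])=[CH2:9].c1csc([CH:6]=[O:4])c1`

A formyl group sits on C7 and a thiophene ring sits on C6 in `O=C[C:7]([CH:5]=[CH2:8])=[CH2:9].c1csc([CH:6]=[O:4])c1>>O=C[C:7]1=[CH:5][CH2:8][C@H:6](c2cccs2)[O:4][CH2:9]1`. As drawn, from left to right, this step is a hetero-Diels-Alder reaction of a diene with a heterodienophile. The diene `[CH2:8]=[CH:5][C:7](=[CH2:9])C=O` is a chain of four carbons with its double bonds at C7-C9 and C8-C5; C8 and C9 are its two methylene ends, C9 stands directly beside the formyl-bearing C7, and C8 stands beside C5, which carries one hydrogen. The heterodienophile `[O:4]=[CH:6]c1cccs1` is an aldehyde: its double bond C6-O4 has the oxygen O4 at one end and, at the other, C6, which carries one hydrogen and is joined to the thiophene ring at the carbon next to sulfur. The product `O=C[C:7]1=[CH:5][CH2:8][C@H:6](c2cccs2)[O:4][CH2:9]1` is one molecule with a six-membered ring of five carbons and one oxygen. Two bonds form in it: the new bond C8-C6 joins one methylene end to the aldehyde carbon, and the new bond C9-O4 joins the other methylene end to the aldehyde oxygen. C6-O4, C7-C9 and C8-C5 each drop to a single bond. C5-C7 rises to a double bond, which places the formyl group on a ring alkene carbon. C6 is a stereocentre in the product, drawn as one configuration, and its thiophene ring stands next to the ring oxygen. Everything here is at B3LYP-D3(BJ)/def2-SVP in the gas phase, the geometries and harmonic frequencies too; both reaction energies are differences between the separate, relaxed molecules of the two sides, product side less reactant side; throughout this class two molecules become one. In electronic energy the reaction energy is -24.9 kcal/mol, with zero-point energy -20.0 kcal/mol: this step's correction comes to +4.9 kcal/mol. Zero-point energy is what vibrations hold even at absolute zero; one molecule made from two has more vibrations than the two had together. Over 22,029 computed steps of every class in which two molecules become one (up to 28 non-hydrogen atoms), +4.5 kcal/mol is the median correction, and from +3.4 kcal/mol to +5.6 kcal/mol lie four in five; for a step whose class is not counted, that gives: electronic reaction energy plus 4.5 kcal/mol, margin 1.1 kcal/mol. That count is mostly of cycloadditions, though, and a whole class of any kind can lie outside its margin. Within the class, over 648 counted steps, the correction has its median at +5.0 kcal/mol; +3.4 kcal/mol to +5.7 kcal/mol holds four of five; the step told here stands inside that range. For a further step of the class: add 5.0 kcal/mol to its electronic reaction energy to obtain the one with zero-point energy; margin 1.6 kcal/mol, as far as that range reaches from the median; both margins are on the correction between the two kinds of energy, neither on the level's own error. On this step, by the count of molecules alone, -24.9 kcal/mol plus 4.5 kcal/mol gives -20.4 kcal/mol, 0.4 kcal/mol from the computed -20.0 kcal/mol: inside the count's margin of 1.1 kcal/mol. With the class's median instead, -24.9 kcal/mol plus 5.0 kcal/mol makes -19.9 kcal/mol, 0.1 kcal/mol away from the computed -20.0 kcal/mol, inside the class's margin of 1.6 kcal/mol; the nearer estimate is the class's.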